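What changes, bond by bond, in `Fc1cccc([C:4]([CH:3]=[C:2]=[O:8])=[O:5])c1.[CH:10]#[CH:1]>>Fc1cccc(-[c:4]2[cH:3][c:2](=[O:8])[cH:1][cH:10][o:5]2)c1`, and how high is the barrier?

Two bonds have to be made, O5-C10 and C2-C1, and the rest of the change lies in bond orders between atoms that stay joined.

The step drawn here, read from left to right, is a [4+2] cycloaddition of an alpha-oxoketene with an alkyne to a 4H-pyran-4-one.

Start with the oxoketene partner. C2 is the ketene carbon, doubly bonded to both O8 and C3. C3 carries one hydrogen and is singly bonded to C4, the ketone carbon. C4 holds O5 by a double bond and also bears a phenyl ring with fluorine meta to the point of attachment. The other partner is ethyne, in which C10 and C1 share a triple bond and each carries one hydrogen. As the two new bonds form, C4-C3 rises to a double bond, while O5-C4 and C3-C2 each drop to a single bond. C10-C1 goes from a triple bond to a double bond. The new ring has six atoms, in the order O5, C4, C3, C2, C1, C10, with the fluorophenyl group on C4 and one hydrogen on each of C3, C1 and C10.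

Every barrier is taken from the separated molecules; every barrier here is an electronic energy at B3LYP-D3(BJ)/def2-SVP; the structures are the gas-phase ones throughout, and a solvent model is laid on them in single-point calculations. For this step a barrier of 14.6 kcal/mol in the gas phase stands beside one of 16.3 kcal/mol in a conductor-like polarizable continuum model of toluene; that makes a shift of +1.7 kcal/mol. With 277 steps of this class counted, the median of the shifts is +1.4 kcal/mol, and +0.8 kcal/mol to +1.8 kcal/mol is the span of eight in ten; this step, itself counted, lies within that span. Should a further step of the class come up, the barrier in the conductor-like model of toluene is estimated as the one in the gas phase plus 1.4 kcal/mol, the margin being 0.6 kcal/mol (so far does the span reach from its median); such a margin leaves the continuum model's own error aside. With this step's own numbers the rule reads 14.6 kcal/mol plus 1.4 kcal/mol, or 16.0 kcal/mol; in the conductor-like model of toluene the calculation finds 16.3 kcal/mol; the gap, 0.3 kcal/mol, lies inside the margin; had nothing been added, 1.7 kcal/mol would lie between the two. B3LYP-D3(BJ)/def2-SVP puts this step's gas-phase barrier too low: on the same geometries ωB97M-V/def2-TZVP gives 22.5 kcal/mol.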